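In `O=C(C[C:7](CC(=O)C(F)(F)F)=[O+:1][O-:4])C(F)(F)F.CC[OH:9]>>CC[O:9][C:7](CC(=O)C(F)(F)F)(CC(=O)C(F)(F)F)[O:1][OH:4]`, two methylene groups stand on the reacting carbon C7, and each of them leads to a carbonyl carbon that bears a trifluoromethyl group. The two arms on C7 are identical as drawn. As drawn, from left to right, this step is an addition of the O-H bond of a single water or alcohol molecule across a carbonyl oxide, computed in the gas phase.

What is each molecule on the left? The one that holds C7 is the carbonyl oxide. C7 has three neighbours, the two methylene carbons and O1, and it is joined to O1 by a double bond. O1 is joined in turn to the terminal oxygen O4. O1 carries a formal positive charge and O4 a formal negative charge. The other molecule is ethanol, whose oxygen O9 bears the ethyl group and H9.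

What stands on the right? The right side holds one molecule, and it carries no formal charge. C7 has four neighbours there: the two methylene carbons, O1 and O9. O9 is an ethoxy oxygen, linking the ethyl group to C7. O1 links C7 to O4, and O4 ends in H9, which makes a hydroperoxide group on C7.

Which bonds differ between the two sides? Two bonds are new: C7-O9, between the alcohol oxygen and the carbon of the carbonyl oxide, and O4-H9, at the terminal oxygen. O9-H9 is lost, as H9 passes from O9 to O4. C7-O1 drops to a single bond.

The comparison is of electronic energies in the gas phase; each reaction energy is taken between the separate, relaxed molecules of the two sides; one set of geometries, optimised at B3LYP-D3(BJ)/def2-SVP, serves both levels. At M06-2X/def2-TZVP this step's reaction energy is -48.0 kcal/mol; at ωB97M-V/def2-TZVP it is -46.1 kcal/mol: a shift of +1.9 kcal/mol. Within the class, over 124 counted steps, the median shift is +1.6 kcal/mol, with eight of ten between +0.6 kcal/mol and +2.2 kcal/mol; not among those counted, this step lies inside that span. On a further step of the class, the class's rule gives that step's reaction energy at ωB97M-V/def2-TZVP as the one at M06-2X/def2-TZVP plus 1.6 kcal/mol, allowing 1.0 kcal/mol, that span's farthest reach from its median; what the margin covers is the shift's spread among the counted steps, not the error of either level; the margin, 1.0 kcal/mol, is more than half of the median's 1.6 kcal/mol: the rule tells which way the reaction energy shifts rather than by how much. This step by the rule: -48.0 kcal/mol plus 1.6 kcal/mol comes to -46.4 kcal/mol, where ωB97M-V/def2-TZVP gives -46.1 kcal/mol, 0.3 kcal/mol away, inside the margin; without the median shift the two values lie 1.9 kcal/mol apart.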